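`CC[B:8](CC)[CH2:5]/[CH:9]=[CH:4]/c1ccco1`

The bond to be made is B8-C4 and the bond to be broken is B8-C5, in this reaction: `CC[B:8](CC)[CH2:5]/[CH:9]=[CH:4]/c1ccco1>>CC[B:8](CC)[C@H:4](c1ccco1)[CH:9]=[CH2:5]`. As drawn, from left to right, this step is a 1,3-borotropic shift of an allylboron compound.

What is the reactant? It is a neutral boron compound with no formal charge on any atom. B8 carries two ethyl groups and the methylene carbon C5, which gives it three carbon neighbours and no other. C5 is joined to C9, and C9 is joined to C4 by the one double bond of the open chain, drawn with C5 and the furan ring trans across it. What sits at each carbon of that chain? C5 bears two hydrogens and C9 bears one. C4 bears one hydrogen and the furan ring, attached through the ring carbon next to the ring oxygen.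

Now take the changes one at a time. B8-C5 breaks, and B8-C4 forms as the new bond to boron, at the other end of the three-carbon chain. C5-C9 rises to a double bond, and C9-C4 drops to a single bond. What stays untouched? Both ethyl groups stay on B8, and the five-membered furan ring stays on C4. Count the hydrogens as well: C5, C9 and C4 hold two, one and one on both sides of the arrow, and no bond to hydrogen changes.

What is new in the product? It has a terminal vinyl group, with C5 as its methylene end. C4 now bears boron, the furan ring, the vinyl group and its hydrogen, four different groups, and it is drawn as a stereocentre with one configuration.

Both barriers count from the reactant at its lowest located minimum, at B3LYP-D3(BJ)/def2-SVP, with geometries and harmonic frequencies of that level, as an ideal gas at 298.15 K and 1 atm; in this class one molecule passes through the saddle point. The Gibbs free energy of activation is the electronic barrier plus the changes in zero-point energy and thermal enthalpy, plus the entropy term, which is minus the temperature times the change in entropy. In electronic energy 15.2 kcal/mol, in free energy 20.0 kcal/mol: this reaction's correction comes to +4.8 kcal/mol. By itself the entropy term is +4.4 kcal/mol: on one molecule's way to the saddle point, translation and nearly all rotation stay as they were. Over 131 counted reactions of the class: a median of +2.8 kcal/mol, +1.4 kcal/mol to +4.1 kcal/mol for four in five; here it lies over that range. For a further reaction of the class: its electronic barrier plus 2.8 kcal/mol, margin 1.4 kcal/mol: enough in at least four of five counted reactions. 15.2 kcal/mol plus 2.8 kcal/mol makes 18.0 kcal/mol; computed: 20.0 kcal/mol; the gap, 2.0 kcal/mol, lies outside the margin.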